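`C[CH:6]=[N+:5]=[N-:2].CC[C:9]#[C:1]C`

The one position that varies in this series is the group on C6 of the diazo compound, and five groups are tried there: methyl, methoxycarbonyl, acetyl, ethyl and hydrogen. The other partner is the same alkyne throughout, `CC#CCC`. The methyl member, drawn with labels on its reacting atoms, stands for all five: `C[CH:6]=[N+:5]=[N-:2].CC[C:9]#[C:1]C>>CC[C:9]1=[C:1](C)[N:2]=[N:5][C@H:6]1C`. In each member two bonds form, C6-C9 and N2-C1, and the reacting atoms form a ring of five atoms at the transition state. C6 and N2 are the two ends of the diazo unit, with N5 between them. C9 and C1 are the two carbons of the triple bond: C9 carries the ethyl chain and C1 a methyl group. In the drawn product, C6-N5 drops to a single bond and C9-C1 drops to a double bond.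

The varied group sits directly on C6, an atom that takes up a new bond. By what is attached to C6, the members fall into three sets as drawn. In the methyl member `C[CH:6]=[N+:5]=[N-:2]` and the ethyl member `CC[CH:6]=[N+:5]=[N-:2]`, C6 carries an alkyl carbon and one hydrogen. In the methoxycarbonyl member `COC(=O)[CH:6]=[N+:5]=[N-:2]` and the acetyl member `CC(=O)[CH:6]=[N+:5]=[N-:2]`, C6 carries a carbonyl carbon and one hydrogen, and both of these are s-trans at the transition state. In the hydrogen member `[CH2:6]=[N+:5]=[N-:2]`, C6 carries two hydrogens.

Two questions are open: how high is the barrier in each member, and which other quantity changes along with it? Energies here keep to one convention: energies are given in electronic energy at ωB97M-V/def2-TZVP//B3LYP-D3(BJ)/def2-SVP in the gas phase and a barrier is counted from the separated molecules, unless something else is named. In the calculation, in rising order of the barrier in electronic energy above the separated molecules at ωB97M-V/def2-TZVP//B3LYP-D3(BJ)/def2-SVP in the gas phase: the ethyl member, 17.1 kcal/mol, and the methyl member, 17.3 kcal/mol, about the same; the hydrogen member, 19.5 kcal/mol, and the acetyl member, 20.2 kcal/mol, about the same; the methoxycarbonyl member, 21.3 kcal/mol. The series covers a range of 4.2 kcal/mol between the lowest and the highest value of the barrier in electronic energy above the separated molecules at ωB97M-V/def2-TZVP//B3LYP-D3(BJ)/def2-SVP in the gas phase in the series.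

Now the reaction energies of the ring closure. The calculation arranges them, in rising order of the reaction energy in electronic energy between the separate, relaxed molecules of the two sides at ωB97M-V/def2-TZVP//B3LYP-D3(BJ)/def2-SVP in the gas phase: the ethyl member, -58.8 kcal/mol, and the methyl member, -58.2 kcal/mol, about the same; the hydrogen member, -55.7 kcal/mol; the acetyl member, -49.5 kcal/mol; the methoxycarbonyl member, -48.3 kcal/mol. Does the reaction energy go along with the barrier here? Among the five members, in every pair that differs in both, the lower barrier in electronic energy above the separated molecules at ωB97M-V/def2-TZVP//B3LYP-D3(BJ)/def2-SVP in the gas phase goes with the lower reaction energy between the separate, relaxed molecules of the two sides.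

The transition state itself comes next. How far have the new bonds come at that point? For this question, bond orders are Wiberg bond orders in the IAO basis, at B3LYP-D3(BJ)/def2-SVP. The transition state is early in all five members. In the calculation, on average the two forming bonds stand at 26% of their change in bond order at the transition state of the methyl member, and on average the two forming bonds stand at 28% of their change in bond order at the transition state of the methoxycarbonyl member. Which members form their two bonds most evenly? In rising order of the synchronicity at the transition state: the hydrogen member, 0.85, and the ethyl member, 0.87, and the methyl member, 0.87, about the same; the methoxycarbonyl member, 0.95, and the acetyl member, 0.96, about the same. The acetyl member comes next, with its two bonds taken one at a time. C6-C9 has covered 29% of the way to its product bond order at the transition state of the acetyl member, and N2-C1 has covered 27% of the way to its product bond order. At the transition state of the acetyl member, C6-C9 and N2-C1 are about equally far along.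

Then the distances. The optimised structures have 2.27 Å for C6-C9 and 2.22 Å for N2-C1 at the transition state of the acetyl member, beside 2.24 Å for C6-C9 and 2.36 Å for N2-C1 at the transition state of the hydrogen member. Across all five, in rising order of the length of N2-C1 at the transition state: the acetyl member, 2.22 Å, and the methoxycarbonyl member, 2.22 Å, about the same; the ethyl member, 2.34 Å, and the methyl member, 2.34 Å, and the hydrogen member, 2.36 Å, about the same. Does the N2-C1 distance at the transition state go along with the barrier? Among the five members, in every pair that differs in both, the lower barrier in electronic energy above the separated molecules at ωB97M-V/def2-TZVP//B3LYP-D3(BJ)/def2-SVP in the gas phase goes with the longer N2-C1 distance at the transition state; in three further pairs the barrier differs though that distance does not.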